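`C[SiH:4](C)[CH2:3][C:5](c1cc(F)cc(F)c1)=[O:9]>>C[SiH:4](C)[O:9][C:5](c1cc(F)cc(F)c1)=[CH2:3]`

`C[SiH:4](C)[CH2:3][C:5](c1ccncc1)=[O:9]>>C[SiH:4](C)[O:9][C:5](c1ccncc1)=[CH2:3]`

The two reactions drawn here belong to one class: read from left to right, each is a 1,3-shift of a silyl group from carbon to oxygen.

One change separates the two: the group on C5 is a 3,5-difluorophenyl ring in the 3,5-difluorophenyl member and a 4-pyridyl ring in the 4-pyridyl member. Everything else is shared. Each reactant is a ketone: C5 is the carbonyl carbon, double-bonded to O9 and single-bonded to the methylene carbon C3. C3 carries the silyl group, which is Si4 with two methyls and one hydrogen on it. Both reactions do the same thing to the same atoms. Si4-O9 forms and Si4-C3 breaks. C5-O9 drops to a single bond and C3-C5 rises to a double bond. Note to self on where the changed group sits: directly on C5. C5 is in neither of the two silicon bonds, and it is the direct neighbour of both C3 and O9, the atoms that are. The atoms that differ lie out in the ring, away from the reacting atoms: two fluorines meta to the attachment carbon in the 3,5-difluorophenyl member, a ring nitrogen para to it in the 4-pyridyl member. Each product is a silyl enol ether with a terminal methylene at C3.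

No lower barrier is named where the two lie within 1.0 kcal/mol; the geometries come from B3LYP-D3(BJ)/def2-SVP for both kinds of energy, the harmonic frequencies from the same level; every barrier below is computed at B3LYP-D3(BJ)/def2-SVP in the gas phase; both members' barriers are counted from the reactant at its lowest located minimum; the free energies are for 298.15 K, each molecule taken as an ideal gas at 1 atm.

The 3,5-difluorophenyl member's barrier stands at 33.1 kcal/mol and the 4-pyridyl member's at 33.8 kcal/mol in electronic energy; the gap, 0.7 kcal/mol, is too close to call.

In free energy, the 3,5-difluorophenyl member has a barrier of 33.4 kcal/mol and the 4-pyridyl member one of 34.6 kcal/mol; the 3,5-difluorophenyl member's is the lower by 1.2 kcal/mol.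

The barriers move by +0.3 kcal/mol for the 3,5-difluorophenyl member and by +0.8 kcal/mol for the 4-pyridyl member between electronic energy and free energy; the gap, the 4-pyridyl member's barrier less the 3,5-difluorophenyl member's, goes from +0.7 kcal/mol to +1.2 kcal/mol: a move of 0.5 kcal/mol.

Among 196 counted pairs that 185 reactions of the class form, by size, the median move is 0.4 kcal/mol for a barrier and 0.5 kcal/mol for a gap, and eight gaps of ten move by 0.9 kcal/mol or less; 127 of the pairs have a gap that is called in electronic energy: in free energy the order is kept in 105 of these, turned round in none and too close to call in 22; the count holds this pair too.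

For a further pair of this class, the gap in free energy is usually found within 0.9 kcal/mol of the gap in electronic energy; a barrier by itself moves by 0.4 kcal/mol in the median, no further than a gap (0.5 kcal/mol); the 0.9 kcal/mol comes from the spread of the gaps' moves and holds nothing of the error of the harmonic treatment.

This pair's gap moves by 0.5 kcal/mol, within the 0.9 kcal/mol that eight of ten keep; too close to call in electronic energy, the pair's order is called in free energy: the 3,5-difluorophenyl member has the lower barrier.

How often such an estimate holds was counted on some computed cases of the class; for further cases it may hold less often.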